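`C/[CH:9]=[CH:10]\C.C[C:1](=[O:7])[O:2][OH:4]>>C[C@@H:9]1[C@H:10](C)[O:4]1.C[C:1]([OH:7])=[O:2]`

`C/[CH:9]=[CH:10]\C.FC(F)(F)[C:1](=[O:7])[O:2][OH:4]>>C[C@@H:9]1[C@H:10](C)[O:4]1.FC(F)(F)[C:1]([OH:7])=[O:2]`

One class holds both reactions shown: taken from left to right as drawn, either one is an epoxidation of an alkene by a peracid (the Prilezhaev reaction).

One swap separates the two: the methyl group on C1 in the methyl member is a trifluoromethyl group in the trifluoromethyl member. Left-hand side of each: the same alkene, its double bond between C9 and C10, plus a peracid, where C1 carries a double bond to O7 and a chain running through O2 to O4 and on to H4. Right-hand side of each: an epoxide, which is a three-membered ring, and a carboxylic acid. The epoxide is identical in both members; the acid is acetic acid in the methyl member and trifluoroacetic acid in the trifluoromethyl member. New on the right: C9-O4, C10-O4 and H4-O7. Gone: O4-H4 and O4-O2. C9-C10 drops to a single bond, O2-C1 rises to a double bond, and C1-O7 drops to a single bond. The swapped group stands on C1 on both sides, in the peracid on the left and in the acid on the right, so it sits directly on an atom whose bonds change. Its carbon is two bonds from O2 and from O7. On the right, C9, C10 and O4 carry none of it.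

For both members the reaction energy is taken between the separate, relaxed molecules of the two sides, right-hand side less left-hand side; which member has the lower, that is the more negative, reaction energy is said only for differences above 1.0 kcal/mol; the four reaction energies are electronic energies, computed for the gas phase; at neither level is a structure relaxed again: reactants and products stand as optimised at B3LYP-D3(BJ)/def2-SVP.

At B3LYP-D3(BJ)/def2-SVP the reaction energy of the methyl member is -49.9 kcal/mol and that of the trifluoromethyl member -53.5 kcal/mol: the trifluoromethyl member is lower in reaction energy by 3.6 kcal/mol.

At B3LYP-D3(BJ)/def2-TZVP, -47.7 kcal/mol is computed as the reaction energy of the methyl member, -51.0 kcal/mol as that of the trifluoromethyl member: the trifluoromethyl member is lower in reaction energy by 3.3 kcal/mol.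

Subtracting the methyl member's reaction energy from the trifluoromethyl member's gives the energy of a formal exchange: the trifluoromethyl member's reaction forwards, the methyl member's backwards.

From B3LYP-D3(BJ)/def2-SVP to B3LYP-D3(BJ)/def2-TZVP, +2.2 kcal/mol is the shift of the methyl member's reaction energy and +2.5 kcal/mol that of the trifluoromethyl member's; the difference was -3.6 kcal/mol and becomes -3.3 kcal/mol: a change of 0.3 kcal/mol.

For 756 counted pairs from 492 reactions of the class, by size, reaction energies shift by 2.8 kcal/mol in the median and differences change by 0.2 kcal/mol; eight in ten differences change by no more than 0.5 kcal/mol; 418 pairs can be ranked at B3LYP-D3(BJ)/def2-SVP, and at B3LYP-D3(BJ)/def2-TZVP the ranking is unchanged in 401, reversed in none and lost, as too close, in 17; this pair was itself counted for the class.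

In the case of one more pair from this class, estimate the difference at B3LYP-D3(BJ)/def2-TZVP by the one at B3LYP-D3(BJ)/def2-SVP; eight times out of ten the two lie within 0.5 kcal/mol; the lower member stays the lower in 401 of 418 pairs that can be ranked; for a single reaction energy the median shift is 2.8 kcal/mol: at least twice a difference's 0.2 kcal/mol; the counts compare one setting with the other and give no verdict on either level.

In this pair the difference changes by 0.3 kcal/mol, within the rule's 0.5 kcal/mol; at B3LYP-D3(BJ)/def2-SVP as at B3LYP-D3(BJ)/def2-TZVP, the lower reaction energy belongs to the trifluoromethyl member.

How often such an estimate holds was counted on some computed cases of the class; for further cases it may hold less often.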